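Let us put on the board what the forecaster could see: the two drawn structures, the list of bonds that change, the level and the medium. It could see nothing that a calculation gives, neither an energy nor a length. The reaction is `[H]/N=[C:7](\[N:2]=[C:4](\C)NN)[CH2:9]C>>C[C:4](NN)([N:2]=[C:7]=N)[CH2:9]C`.

We read the drawing ourselves. In the reactant C9 is the methylene carbon of an ethyl group and is bonded to C7. C7 carries an imino nitrogen and is tied through N2 to C4. C4 bears a methyl group and a hydrazino group. In the product the ethyl group stands on C4, which now has four single bonds. Between the two pictures C9-C4 forms and C9-C7 breaks, while N2-C4 drops to a single bond and N2-C7 rises to a double bond. The reacting atoms C9, C7, N2 and C4 make a ring of four atoms at the saddle point.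

Now the forecast. The forecaster reasoned that a saturated carbon would have to keep partial bonding to both carbons with a single orbital. It thought that the symmetry of the orbitals would not permit a smooth shift on one face, and it thought that inversion at C9 would be costly in so small a ring. The forecaster judged that the attached groups would give little help to a developing cationic or radical centre at C9. It assumed that the two sides would lie close in energy, so that no driving force would bring the barrier down. The forecaster therefore expected a very high barrier. For the geometry, the forecaster pictured a symmetric bridge, so C9 should stand about equally distant from C7 and C4, with both partial bonds stretched, and the transition state should be central.

Then the calculation, geometry to begin with. It gives 2.27 Å for C9-C4 and 2.18 Å for C9-C7 at the transition state. To ask how much bonding remains at these distances we need a convention: the charges are IAO charges and the bond orders are of Wiberg's kind, in the IAO basis, at B3LYP-D3(BJ)/def2-SVP on the data set's geometries. The calculation gives a C9-C4 bond order of 0.30 at the transition state and a C9-C7 bond order of 0.36. On how far each has come: C9-C4 stands at 29% of its change in bond order, and C9-C7 stands at 64% of its change in bond order. On the average of the two: the two forming and breaking bonds have made 46% of their change in bond order on average. On the bridging carbon the calculation puts a charge of -0.42 e on C9, and on its two partners a charge of 0.33 e on C7 and a charge of 0.34 e on C4.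

Now the heights, and for these a word on conventions: the level is B3LYP-D3/TZVP in the gas phase and the energies are given in electronic energy, unless something else is named; a barrier is counted from the reactant as the data set optimised it on its own. Bond orders and charges are ours, at B3LYP-D3(BJ)/def2-SVP on the geometries of the RGD1 data set; the energies are that set's own, at B3LYP-D3/TZVP; the set assigned the saddle point to this reaction with a trained classifier, and it reports no path followed from it at a DFT level. The calculation gives an 85.9 kcal/mol barrier in electronic energy at B3LYP-D3/TZVP in the gas phase (above the reactant as the data set optimised it on its own). Between the two sides it gives a reaction energy of 13.0 kcal/mol in electronic energy at B3LYP-D3/TZVP in the gas phase (between the molecules of the two sides, each as the data set optimised it on its own). At this level the calculation finds the reaction more uphill than the forecaster's guess of two sides close in energy. For the way back it gives a reverse barrier of 72.9 kcal/mol in electronic energy at B3LYP-D3/TZVP in the gas phase (above the product as the data set optimised it on its own).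

We go through the items one at a time. On the forming bond: the blind forecast of 2.15 Å for C9-C4 at the transition state came out 0.12 Å too short, which counts as a hit. On the breaking bond: the forecast of 2.15 Å for C9-C7 came out 0.03 Å too short, which counts as a hit. On the position of the saddle point: the blind forecast that the transition state would be central holds: the transition state is central. On the barrier: the blind forecast of 60.0 kcal/mol for the barrier in electronic energy at B3LYP-D3/TZVP in the gas phase (above the reactant as the data set optimised it on its own) came out 25.9 kcal/mol too low.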